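Look at the drawn reaction first: `CC/[N:7]=[C:5](\C)[O:4][C:6](=O)c1ccccc1Cl>>CC[N:7]([C:5](C)=[O:4])[C:6](=O)c1ccccc1Cl`. Which groups sit on the reacting atoms? N7 carries an ethyl group, C5 carries a methyl group, and O4 links C5 to C6. C6 bears a carbonyl oxygen and the aryl ring, here the 2-chlorophenyl group.

What has to happen? N7-C6 forms and O4-C6 breaks, and the acyl group on C6 moves from oxygen to nitrogen. Meanwhile C5-O4 rises to a double bond and C5-N7 drops to a single bond.

Now set beside it the phenyl member, `CC/[N:7]=[C:5](\C)[O:4][C:6](=O)c1ccccc1`. What is the one change? A chlorine on the ring carbon next to the one bonded to C6. It stands on no reacting atom and next to none, further off on the group at C6.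

What would you guess from the structures alone? The forecaster reasoned that the chlorine would pull electron density through the ring and leave C6 more inviting to the incoming nitrogen. The forecaster expected the ring to be pushed out of the plane of the carbonyl, which should leave the reactant with less conjugation to lose. The forecaster expected the nearness of the chlorine to C6 to offset these two effects only in part. The forecaster concluded that the 2-chlorophenyl member should have the lower barrier, and it guessed a size for the gap.

Energies are given in electronic energy at ωB97M-V/def2-TZVP//B3LYP-D3(BJ)/def2-SVP in the gas phase and a barrier is counted from the reactant at its lowest located minimum, unless something else is named. Take the order of the two members: the blind forecast that the 2-chlorophenyl member would have the lower barrier holds: the barrier in electronic energy above the reactant at its lowest located minimum at ωB97M-V/def2-TZVP//B3LYP-D3(BJ)/def2-SVP in the gas phase for the phenyl member, 21.8 kcal/mol, is higher than that for the 2-chlorophenyl member, 17.9 kcal/mol. The blind forecast of 1.5 kcal/mol for the gap by which the 2-chlorophenyl member would lie below the other, both barriers taken in electronic energy above the reactant at its lowest located minimum at ωB97M-V/def2-TZVP//B3LYP-D3(BJ)/def2-SVP in the gas phase, came out 2.4 kcal/mol too small.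

So how far apart do the two members stand? The barrier in electronic energy above the reactant at its lowest located minimum at ωB97M-V/def2-TZVP//B3LYP-D3(BJ)/def2-SVP in the gas phase of the phenyl member lies 3.9 kcal/mol above that of the 2-chlorophenyl member.

Now turn to each member's transition state. The change stands on the group at C6. The bonds to ask about there are N7-C6 and then O4-C6. Bond orders are Wiberg bond orders in the IAO basis and charges are IAO charges, at B3LYP-D3(BJ)/def2-SVP. Go to the saddle point of each member, and you find that the two members are about the same in the share of its change in bond order that N7-C6 has made, the share of its change in bond order that O4-C6 has made, the charge on N7, the charge on O4 and the charge on C6, all at the transition state.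

Where on the path does that saddle point stand? The transition state is central in both members.

And where does the step end? The reaction energy in electronic energy between the reactant and the product, each at its lowest located minimum at ωB97M-V/def2-TZVP//B3LYP-D3(BJ)/def2-SVP in the gas phase for the 2-chlorophenyl member, -17.8 kcal/mol, is lower than that for the phenyl member, -13.9 kcal/mol.

For a second reading of the barriers, the barrier in electronic energy above the reactant at its lowest located minimum at B3LYP-D3(BJ)/def2-SVP in the gas phase for the 2-chlorophenyl member, 16.4 kcal/mol, is lower than that for the phenyl member, 20.7 kcal/mol.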